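We start with the frontier orbitals of the two molecules on the board, where partner A is `[CH:2]#[N+:5][CH2-:9]`, which bears C2, N5 and C9, and partner B is `CCOC(=O)[CH:7]=[C:4](C)C`, which bears C4 and C7. The calculation places the HOMO of partner A at -5.8 eV at B3LYP-D3(BJ)/def2-SVP and the LUMO of partner A at -0.5 eV at B3LYP-D3(BJ)/def2-SVP. Across from these we have the HOMO of partner B at -7.1 eV at B3LYP-D3(BJ)/def2-SVP and the LUMO of partner B at -1.1 eV at B3LYP-D3(BJ)/def2-SVP. Pairing each filled orbital with the empty one opposite, we find that the gap from the HOMO of partner B to the LUMO of partner A at B3LYP-D3(BJ)/def2-SVP, 6.7 eV, is larger than the gap from the HOMO of partner A to the LUMO of partner B at B3LYP-D3(BJ)/def2-SVP, 4.7 eV.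

Now let us write the whole step down: `[CH:2]#[N+:5][CH2-:9].CCOC(=O)[CH:7]=[C:4](C)C>>CCOC(=O)[C@H:7]1[CH2:9][N:5]=[CH:2][C:4]1(C)C`.

As drawn, from left to right, this step is a 1,3-dipolar cycloaddition of a nitrile ylide to an alkene.

Let us read the drawing atom by atom. C2 carries one hydrogen and C9 carries two, with N5 between them. On the other molecule, C4 carries two methyl groups, while C7 carries one hydrogen and the ester group. C2 bonds to C4 and C9 bonds to C7, so two bonds form and a ring closes through N5. C4-C7 drops to a single bond, and C2-N5 drops from a triple to a double bond. That leaves us with several open questions. Do the bonds change in one stage, or in more than one? How far has each new bond come at the saddle point? Which partner gives electrons? What does the shape of the saddle point cost?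

We fix our terms here: by bond order is meant the Wiberg bond order in the IAO basis, by charge the IAO charge, at B3LYP-D3(BJ)/def2-SVP. Along the path the bonds change in one stage. The optimised structure of the saddle point has C2-C4 at 2.26 Å and C9-C7 at 2.65 Å at the transition state, and it carries a single imaginary frequency of 360i cm-1. For comparison, the path ends with a C2-C4 distance of 1.52 Å at the product end of the path and a C9-C7 distance of 1.54 Å.

How far has each bond come? The saddle point carries a C2-C4 bond order of 0.29 at the transition state and a C9-C7 bond order of 0.17. The two bonds already present in the partners stand at a C4-C7 bond order of 1.52 and an N5-C9 bond order of 1.51. On average the two forming bonds stand at 23% of their change in bond order. Where between reactants and product does that put us? The transition state is early.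

Back to the direction of electron flow: partner A has given up 0.18 e of charge at the transition state, and partner B has taken up 0.18 e of charge at the transition state.

Next we turn to energies. What follows is electronic energy at PBE0-D3(BJ)/def2-SVP on geometries from B3LYP-D3(BJ)/def2-SVP in the gas phase, with each barrier counted from the separated molecules, wherever nothing else is named. What does it take to bend each partner into shape? Here the electronic distortion energy of partner B at B3LYP-D3(BJ)/def2-SVP in the gas phase, 6.7 kcal/mol, is smaller than that of partner A, 9.0 kcal/mol. Set against those costs stands an electronic interaction energy of -13.4 kcal/mol between the two distorted partners at the transition state at B3LYP-D3(BJ)/def2-SVP in the gas phase.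

How high is the barrier? The calculation gives a 1.4 kcal/mol barrier in electronic energy above the separated molecules at PBE0-D3(BJ)/def2-SVP//B3LYP-D3(BJ)/def2-SVP in the gas phase. Beside it stands a 7.4 kcal/mol barrier in electronic energy above the complex of the two partners at PBE0-D3(BJ)/def2-SVP//B3LYP-D3(BJ)/def2-SVP in the gas phase. The depth of the complex is no sharp number here: in a double-zeta basis close partners borrow each other's basis functions, and that lowers both the complex and the transition state by a few kcal/mol against the separated molecules.

Where does the step end? The ring closes the path with a reaction energy that comes to -76.0 kcal/mol in electronic energy between the separate, relaxed molecules of the two sides at PBE0-D3(BJ)/def2-SVP//B3LYP-D3(BJ)/def2-SVP in the gas phase.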